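When `C/[N+:5]([O-:2])=[CH:9]/C1CC1` meets `C/[CH:1]=[CH:4]\[N+](=O)[O-]`, what at the transition state goes with the barrier of each way of joining them?

What has to be known first is which atoms can join at all. The first molecule has a positive N5 bearing a negative O2 and a double bond from N5 to C9, and C9 carries the cyclopropyl group. The second has a double bond between C1, which carries the methyl group, and C4, which carries the nitro group. O2 and C9 are the two ends that take up new bonds, and the second molecule offers two carbons. Two connections exist. One is drawn in `C/[N+:5]([O-:2])=[CH:9]/C1CC1.C/[CH:1]=[CH:4]\[N+](=O)[O-]>>C[N:5]1[O:2][C@H:1](C)[C@H:4]([N+](=O)[O-])[C@H:9]1C1CC1`: C9-C4 forms and O2-C1 forms. The other is drawn in `C/[N+:5]([O-:2])=[CH:9]/C1CC1.C/[CH:1]=[CH:4]\[N+](=O)[O-]>>C[N:5]1[O:2][C@@H:4]([N+](=O)[O-])[C@@H:1](C)[C@@H:9]1C1CC1`: C9-C1 forms and O2-C4 forms. Both close a five-membered ring. The paths take their names from C4, the nitro-bearing carbon: at carbon where it bonds to C9, at oxygen where it bonds to O2. Each connection comes in an endo and an exo form, four paths in all, and the exo forms are `C/[N+:5]([O-:2])=[CH:9]/C1CC1.C/[CH:1]=[CH:4]\[N+](=O)[O-]>>C[N:5]1[O:2][C@H:4]([N+](=O)[O-])[C@H:1](C)[C@@H:9]1C1CC1` for the oxygen connection and `C/[N+:5]([O-:2])=[CH:9]/C1CC1.C/[CH:1]=[CH:4]\[N+](=O)[O-]>>C[N:5]1[O:2][C@@H:1](C)[C@@H:4]([N+](=O)[O-])[C@H:9]1C1CC1` for the carbon connection.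

Two things stay open. Does the barrier depend on the connection? Does it depend on endo against exo?

How far have the new bonds come on each path? Bond orders are Wiberg bond orders in the IAO basis and charges are IAO charges, at B3LYP-D3(BJ)/def2-SVP. Take the endo nitro-bearing carbon at carbon path. Its optimised structure has 2.24 Å for C9-C4 and 1.88 Å for O2-C1 at the transition state of the endo nitro-bearing carbon at carbon path, and the transition state of the endo nitro-bearing carbon at carbon path is central.

Now the oxygen connection, where one more thing has to be checked: which of its two new bonds has come further? The calculation finds 2.01 Å for C9-C1 and 2.14 Å for O2-C4 at the transition state of the endo nitro-bearing carbon at oxygen path. At the transition state of the endo nitro-bearing carbon at oxygen path, C9-C1 is further along than O2-C4, and the transition state of the endo nitro-bearing carbon at oxygen path is central. The exo form needs the same check, and its computed distances are 2.07 Å for C9-C1 and 2.13 Å for O2-C4 at the transition state of the exo nitro-bearing carbon at oxygen path. At the transition state of the exo nitro-bearing carbon at oxygen path, C9-C1 is further along than O2-C4, and the transition state of the exo nitro-bearing carbon at oxygen path is early.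

That leaves the exo nitro-bearing carbon at carbon path. It has 2.29 Å for C9-C4 and 1.88 Å for O2-C1 at the transition state of the exo nitro-bearing carbon at carbon path, and the transition state of the exo nitro-bearing carbon at carbon path is central.

How high does each saddle point stand above the starting molecules? Energies are given in electronic energy at ωB97M-V/def2-TZVP//B3LYP-D3(BJ)/def2-SVP in the gas phase and a barrier is counted from the separated molecules, unless something else is named. The calculation comes to a barrier on the endo nitro-bearing carbon at carbon path of 6.2 kcal/mol in electronic energy above the separated molecules at ωB97M-V/def2-TZVP//B3LYP-D3(BJ)/def2-SVP in the gas phase. The oxygen connection in its endo form has a barrier on the endo nitro-bearing carbon at oxygen path of 12.1 kcal/mol in electronic energy above the separated molecules at ωB97M-V/def2-TZVP//B3LYP-D3(BJ)/def2-SVP in the gas phase. Its exo form shows a barrier on the exo nitro-bearing carbon at oxygen path of 13.1 kcal/mol in electronic energy above the separated molecules at ωB97M-V/def2-TZVP//B3LYP-D3(BJ)/def2-SVP in the gas phase. Back at the carbon connection, the exo form has a barrier on the exo nitro-bearing carbon at carbon path of 5.5 kcal/mol in electronic energy above the separated molecules at ωB97M-V/def2-TZVP//B3LYP-D3(BJ)/def2-SVP in the gas phase.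

Can the two carbon paths be told apart? The barrier in electronic energy above the separated molecules at ωB97M-V/def2-TZVP//B3LYP-D3(BJ)/def2-SVP in the gas phase of the exo nitro-bearing carbon at carbon path and that of the endo nitro-bearing carbon at carbon path lie 0.7 kcal/mol apart, which counts as about the same. The exo nitro-bearing carbon at carbon path and the endo nitro-bearing carbon at carbon path lie too close to name a winner. And how wide is the whole spread? The four paths show a range of 7.6 kcal/mol between the lowest and the highest value of the barrier in electronic energy above the separated molecules at ωB97M-V/def2-TZVP//B3LYP-D3(BJ)/def2-SVP in the gas phase in the series.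

What of the products? In rising order of the reaction energy in electronic energy between the separate, relaxed molecules of the two sides at ωB97M-V/def2-TZVP//B3LYP-D3(BJ)/def2-SVP in the gas phase: the endo nitro-bearing carbon at oxygen path, -38.3 kcal/mol, and the endo nitro-bearing carbon at carbon path, -38.1 kcal/mol, about the same; the exo nitro-bearing carbon at carbon path, -34.7 kcal/mol, and the exo nitro-bearing carbon at oxygen path, -34.7 kcal/mol, about the same.

Back to the transition states, and to C9, which takes a new carbon-carbon bond on every path. What charge does it carry there? In rising order of the charge on C9 at the transition state: the exo nitro-bearing carbon at oxygen path, -0.03 e, and the endo nitro-bearing carbon at oxygen path, -0.02 e, about the same; the endo nitro-bearing carbon at carbon path, 0.01 e, and the exo nitro-bearing carbon at carbon path, 0.01 e, about the same. Does that charge go along with the barrier?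

Among the four paths, in every pair that differs in both, the lower barrier in electronic energy above the separated molecules at ωB97M-V/def2-TZVP//B3LYP-D3(BJ)/def2-SVP in the gas phase goes with the more positive charge on C9 at the transition state.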